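`CO[B:4](OC)[CH2:1][CH:8]=[CH2:9].FC(F)C[CH:3]=[O:7]`

Two methoxy groups sit on boron B4 in `CO[B:4](OC)[CH2:1][CH:8]=[CH2:9]`, and the same boron holds the methylene carbon C1 of an allyl group, whose other end is the terminal alkene carbon C9, joined by its double bond to C8. In the aldehyde `FC(F)C[CH:3]=[O:7]`, the carbonyl carbon C3 bears one hydrogen and a two-carbon chain that ends in a difluoromethyl group, and O7 is the carbonyl oxygen. The product side holds one molecule, the borate ester `CO[B:4](OC)[O:7][C@@H:3](CC(F)F)[CH2:9][CH:8]=[CH2:1]`. As drawn, from left to right, this step is an allylboration of an aldehyde. On the product side, C9-C3 is a new bond, joining the terminal alkene carbon of the allyl group to the former carbonyl carbon. B4-O7 is a new bond as well, between boron and the former carbonyl oxygen, and O7 now bridges C3 and B4. C1-B4 is lost. C9-C8 drops to a single bond, C8-C1 rises to a double bond, and O7-C3 drops to a single bond. The allyl group is now bound through C9, the end that carried no boron, and C1 is the terminal alkene carbon of the product. B4 has three oxygen atoms around it, the third being O7. C3 is a stereocentre in the product, drawn with one configuration. Each reaction energy is the difference between the separate, relaxed molecules of the two sides: what the product side has, less what the reactant side has; the level is B3LYP-D3(BJ)/def2-SVP in the gas phase, for geometries and harmonic frequencies too; throughout this class two molecules become one. A correction of +3.9 kcal/mol leads from this step's reaction energy of -49.0 kcal/mol in electronic energy to -45.1 kcal/mol with zero-point energy. Zero-point energy is what vibrations hold even at absolute zero; two molecules end as one, so free motion has turned into further vibrations, and the product side holds more zero-point energy. Leaving the class aside and counting all 22,029 computed steps in which two molecules become one, none larger than 28 non-hydrogen atoms, the median correction is +4.5 kcal/mol, four in five from +3.4 kcal/mol to +5.6 kcal/mol; for a similar step of a class not counted here: add 4.5 kcal/mol to its electronic reaction energy; margin 1.1 kcal/mol. That count is mostly of cycloadditions, though, and a whole class of any kind can lie outside its margin. Narrowed to this class (98 counted steps) the median correction is +4.0 kcal/mol and four in five fall between +3.3 kcal/mol and +4.6 kcal/mol; the step told here stands inside that range. With the class known, add 4.0 kcal/mol to a further step's electronic reaction energy to get the one with zero-point energy, with a margin of 0.7 kcal/mol, that range's farthest reach from its median; a margin here is on the correction alone, not on the reaction energy's own accuracy. Here the rule by the count of molecules yields -44.5 kcal/mol and the calculation -45.1 kcal/mol: a gap of 0.6 kcal/mol, inside that rule's margin of 1.1 kcal/mol. The class's rule yields -49.0 kcal/mol plus 4.0 kcal/mol, that is -45.0 kcal/mol, and leaves 0.1 kcal/mol to the computed -45.1 kcal/mol: inside the class's margin of 0.7 kcal/mol; on this step the class's rule is the closer of the two.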